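Here is today's step, and I want you to look at it the way the forecaster did: `CC(=O)O/[CH:4]=[CH:8]\[CH2:1][O:3][C:2]#[N:7]>>CC(=O)O[C@H:4]([CH:8]=[CH2:1])[N:7]=[C:2]=[O:3]`. The forecaster thought of a six-membered cyclic array of reacting atoms straight away. The step drawn here, read from left to right, is a [3,3]-sigmatropic rearrangement of an allylic cyanate or thiocyanate to an isocyanate or isothiocyanate.

Now read the drawing yourself. What does the left side hold? C4 carries the acetate group and stands double-bonded to C8. C8 is joined to the methylene carbon C1, C1 to O3, O3 to the cyano carbon C2, and C2 ends in N7. What does the right side hold? There C4 bears the acetate oxygen, N7 and C8, while C8 and C1 make up a vinyl end and N7, C2 and O3 make up the isocyanate group. So the drawing demands that N7-C4 forms and O3-C1 breaks. C8-C4 drops to a single bond, C1-C8 rises to a double bond, C2-O3 rises to a double bond, and N7-C2 drops from a triple to a double bond.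

What should all that cost, and what should the transition state look like? Follow the forecaster here. The forecaster reasoned that the isocyanate with its cumulated double bonds should be much more stable than the cyanate. It reasoned that the acetate group on C4 would help that terminus tolerate partial positive charge, and that this should lower the barrier a little. The forecaster judged the nitrogen a poor nucleophile, so the forming bond should stay long. The breaking O3-C1 bond should stretch only moderately. A strongly exothermic, concerted step should give a transition state that resembles the reactant. The forecaster concluded that the transition state would be early. From this the forecaster inferred a figure for the barrier and a distance for each of the two reacting bonds.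

Now turn to the calculation, and take its ground rules with you. What follows is electronic energy at ωB97M-V/def2-TZVP on geometries from B3LYP-D3(BJ)/def2-SVP in the gas phase, with each barrier counted from the minimum at the reactant end of the path, wherever nothing else is named.

How high is the climb? The calculation gives a barrier that comes to 17.6 kcal/mol in electronic energy above the minimum at the reactant end of the path at ωB97M-V/def2-TZVP//B3LYP-D3(BJ)/def2-SVP in the gas phase. The blind forecast of 21.0 kcal/mol for the barrier in electronic energy above the minimum at the reactant end of the path at ωB97M-V/def2-TZVP//B3LYP-D3(BJ)/def2-SVP in the gas phase turned out 3.4 kcal/mol too high.

What does the step bring as a whole? You get a -25.7 kcal/mol reaction energy in electronic energy between the minima at the two ends of the path at ωB97M-V/def2-TZVP//B3LYP-D3(BJ)/def2-SVP in the gas phase. And how does the path run? The path has a single stage.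

Next, the geometry, starting with the bond that breaks. Its starting value is O3-C1 at 1.48 Å at the reactant end of the path, and the path carries it to O3-C1 at 2.08 Å at the transition state. The forecast of 1.95 Å for O3-C1 turned out 0.13 Å too short, which counts as a hit.

What about the bond that forms? It ends as N7-C4 at 1.44 Å at the product end of the path, and on the way there the path passes through N7-C4 at 2.52 Å at the transition state. The forecast of 2.25 Å for N7-C4 turned out 0.27 Å too short.

Take a second ruler now: charges are IAO charges and bond orders are Wiberg bond orders in the IAO basis, at B3LYP-D3(BJ)/def2-SVP. Look at the two reacting bonds, where you find a bond order of 0.32 for O3-C1 at the transition state next to a bond order of 0.13 for N7-C4. The allyl part of the ring shows a bond order of 1.44 for C1-C8 and a bond order of 1.46 for C8-C4. The cyanate part shows a bond order of 1.51 for C2-O3 and a bond order of 2.40 for N7-C2.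

And the charges on the two ends of the cyanate unit? For oxygen, set -0.29 e on O3 at the reactant end of the path beside -0.40 e on O3 at the transition state. For nitrogen, set -0.34 e on N7 at the reactant end of the path beside -0.44 e on N7 at the transition state.

How far has each reacting bond come? O3-C1 has made 62% of its change in bond order, while N7-C4 has made 14% of its change in bond order. At the transition state, N7-C4 is less advanced than O3-C1, with a synchronicity of 0.36 at the transition state. On average the two forming and breaking bonds stand at 38% of their change in bond order at the transition state. The blind forecast that the transition state would be early holds: this is an early transition state.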